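The question is which bonds change in `c1coc([CH2:1][OH:7])n1.C[CH:2]=[O:5]>>c1coc([CH:1]=[O:7])n1.C[CH2:2][OH:5]`, and how the barrier of this step and of a further step of its class is to be stated. As drawn, from left to right, this step is an uncatalysed transfer of two hydrogens from an alcohol to a carbonyl group. H1-C2 and H7-O5 have to be made; H1-C1 and O7-H7 have to be broken. The alcohol is built on a five-membered ring of three carbons, one oxygen and one nitrogen, and C1 is bonded to the ring carbon that lies between the ring oxygen and the ring nitrogen. C1 bears O7, H1 and one further hydrogen, and O7 bears H7. The carbonyl partner is acetaldehyde: C2 bears a methyl group and one hydrogen and is double-bonded to O5. C1-O7 rises to a double bond and C2-O5 drops to a single bond. The products are an aldehyde, whose C1 now bears the ring, one hydrogen and O7, and ethanol, whose C2 now bears the methyl group, two hydrogens and O5, with the former H7 on O5. One level throughout, B3LYP-D3(BJ)/def2-SVP, gas phase, geometries and harmonic frequencies included; in this class two molecules meet at the saddle point; each barrier is taken from the separated molecules. At absolute zero the vibrations still hold energy, the zero-point energy; its change up to the saddle point corrects the electronic barrier. This step's barrier goes from 22.4 kcal/mol in electronic energy to 20.1 kcal/mol with zero-point energy: by -2.3 kcal/mol. The class is counted over 131 steps: their median correction is -2.4 kcal/mol, and four in five of them fall between -2.9 kcal/mol and -2.0 kcal/mol; the step told here lies inside that range. An estimate for a further step of the class: its electronic barrier with 2.4 kcal/mol taken off, give or take 0.5 kcal/mol; at least four counted steps in five bear that out. For this step the median correction gives 20.0 kcal/mol, the computed barrier 20.1 kcal/mol: a gap of 0.1 kcal/mol, inside the margin. With the geometries unchanged, a better level, ωB97M-V/def2-TZVP, gives this step an electronic barrier of 32.0 kcal/mol.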